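The bonds to make and the bonds to weaken all stand in one drawing: `CC(C)[C:7]#[N+:8][O-:3].COC[CH:6]=[CH2:2]>>COC[C@H:6]1[O:3][N:8]=[C:7](C(C)C)[CH2:2]1`. Two bonds have to form, C7-C2 and O3-C6. Nothing breaks outright: C7-N8 drops to a double bond and C2-C6 drops to a single bond.

Start with the left partner, `CC(C)[C:7]#[N+:8][O-:3]`. It is a nitrile oxide, a chain of three atoms. C7 carries the isopropyl group and is triple-bonded to N8, N8 bears the formal plus charge, and O3 at the end of the chain bears the formal minus charge. N8-O3 is a single bond here, and it is drawn as a single bond in the product too.

The other partner, `[CH2:2]=[CH:6]COC`, is a plain alkene with one substituent. C2 is the bare methylene end, and C6 is the inner carbon, which bears the methoxymethyl group.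

Now read the two pairs of ends against each other. The chain offers C7 and O3, and the alkene offers C2 and C6. As drawn, C7 pairs with C2 and O3 pairs with C6, so the oxygen ends up on the carbon with the methoxymethyl group, and the methylene end ends up on the carbon with the isopropyl group.

The product, `COC[C@@H:6]1[CH2:2][C:7](C(C)C)=[N:8][O:3]1`, is an isoxazoline, a five-membered ring that runs O3, N8, C7, C2, C6 and back to O3. C7 keeps the isopropyl group, and its double bond to N8 lies inside the ring. C2 is now a ring methylene, and C6 is now a stereocentre, drawn with one configuration.

The calculation treats all of this as a single step with one saddle point, where the reacting atoms form a ring of five atoms. How high is that step?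

Each number in a solvent rests on single points at the gas-phase geometries, in electronic energy at B3LYP-D3(BJ)/def2-SVP, and is set against the gas phase; the barrier is counted from the complex of the two partners; up to 0.5 kcal/mol counts as about the same. For this ring closure the calculation gives a barrier of 12.8 kcal/mol in the gas phase. With the conductor-like model, acetonitrile raises the barrier by 1.0 kcal/mol; toluene raises it by 0.5 kcal/mol: the second counts as about the same as in the gas phase. With SMD, acetonitrile raises the barrier by 0.7 kcal/mol; toluene raises it by 0.6 kcal/mol. Which of the two continuum models is used, the conductor-like one or SMD, moves the barrier by no more than 0.5 kcal/mol for either solvent. The charges are IAO charges. The labelled atoms are C7, N8 and O3 of the nitrile oxide and C6 and C2 of the alkene: C7-C2 and O3-C6 form, C7-N8 drops to a double bond, C2-C6 drops to a single bond, and N8-O3 is drawn as a single bond on both sides. At the transition state the labelled atoms bear 0.14 e less charge, signs aside, than at the reactant end of the path. Take 100 steps computed alike whose labelled atoms bear over 0.10 e less charge, signs aside, at the transition state: acetonitrile in the conductor-like model lowers the barrier in 31 of them, leaves it about the same in 36 and raises it in 33; this step is among the 33 with the higher barrier; in SMD acetonitrile raises this step's barrier.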